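Let us start from the frontier orbitals of the step on the board, `FC[C:1](CF)=[O+:8][O-:4].CCCC[OH:6]>>CCCC[O:6][C:1](CF)(CF)[O:8][OH:4]`. Partner A is `[O-:4][O+:8]=[C:1](CF)CF`, which bears C1, O4 and O8, and partner B is `CCCC[OH:6]`, which bears O6 and H6. On one side we have the HOMO of partner A at -6.7 eV at B3LYP-D3(BJ)/def2-SVP and the LUMO of partner A at -2.3 eV at B3LYP-D3(BJ)/def2-SVP. On the other side we have the HOMO of partner B at -7.2 eV at B3LYP-D3(BJ)/def2-SVP and the LUMO of partner B at 1.4 eV at B3LYP-D3(BJ)/def2-SVP. Which filled orbital faces which empty one across the narrower gap? The gap from the HOMO of partner B to the LUMO of partner A at B3LYP-D3(BJ)/def2-SVP, 4.9 eV, is smaller than the gap from the HOMO of partner A to the LUMO of partner B at B3LYP-D3(BJ)/def2-SVP, 8.1 eV.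

The step drawn here, read from left to right, is an addition of the O-H bond of a single water or alcohol molecule across a carbonyl oxide, computed in the gas phase.

Now let us read the drawing atom by atom. In partner A, C1 carries two fluoromethyl groups and a double bond to O8, and O8 is joined to O4. O8 bears the positive formal charge and O4 the negative one. Partner B is a butyl chain that ends in O6, and O6 holds H6. On the right of the arrow, C1 carries O6, O8 and both fluoromethyl groups, and O8 is joined to O4, which now holds the former H6. Two bonds form, C1-O6 and O4-H6, and O6-H6 breaks. C1-O8 drops to a single bond. That leaves us several open questions. How long are the reacting bonds at the saddle point? How does the transfer of H6 from O6 to O4 run? Which way does charge move between the partners? And what does all of this cost?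

We take the lengths to begin with. The optimised saddle point has 1.97 Å for C1-O6 and 1.46 Å for O4-H6 and 1.07 Å for O6-H6 at the transition state. To talk about progress, we fix our terms: the charges are IAO charges and the bond orders are of Wiberg's kind, in the IAO basis, at B3LYP-D3(BJ)/def2-SVP. Now, how far has each bond come? C1-O6 stands at 36% of its change in bond order at the transition state. O4-H6 stands at 24% of its change in bond order, and O6-H6 stands at 22% of its change in bond order. Turning to the hydrogen, along the path O4-H6 and O6-H6 change together, and O4-H6 and O6-H6 are about equally far along at the transition state. Where does the saddle point lie between the two ends? On average the three forming and breaking bonds stand at 27% of their change in bond order at the transition state, and the transition state is early. The overall course is plain as well: along the path the bonds change in one stage.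

Which partner gives electrons on the way there? Partner B has given up 0.09 e of charge at the transition state, and partner A has taken up 0.09 e of charge at the transition state.

Now we turn to energies. What follows is electronic energy at ωB97M-V/def2-TZVP on geometries from B3LYP-D3(BJ)/def2-SVP in the gas phase, with each barrier counted from the complex of the two partners, wherever nothing else is named. What does it cost to bend each partner into shape? For the oxygen-bearing carbon partner, the calculation finds 17.2 kcal/mol of electronic energy to distort partner A into its transition-state shape at B3LYP-D3(BJ)/def2-SVP in the gas phase. The alcohol side comes with 6.6 kcal/mol of electronic energy to distort partner B into its transition-state shape at B3LYP-D3(BJ)/def2-SVP in the gas phase. Facing these costs stands an electronic interaction energy of -33.1 kcal/mol between the two distorted partners at the transition state at B3LYP-D3(BJ)/def2-SVP in the gas phase. How high is the climb from the complex? The computed answer is a 6.1 kcal/mol barrier in electronic energy above the complex of the two partners at ωB97M-V/def2-TZVP//B3LYP-D3(BJ)/def2-SVP in the gas phase. And where does the step end? The far end of the path brings a reaction energy that comes to -36.4 kcal/mol in electronic energy between the minima at the two ends of the path at ωB97M-V/def2-TZVP//B3LYP-D3(BJ)/def2-SVP in the gas phase.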